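The bonds to be made and broken are named here by the atom labels of the reaction as drawn: `N#C[C:9]1=[CH:4]C[CH:8]=[CH:7]1.N#C[C:1]#[CH:5]>>N#C[C:9]1=[CH:7][C@H:8]2C[C@@H:4]1[C:1](C#N)=[CH:5]2`. The step drawn here, read from left to right, is a Diels-Alder reaction with an alkyne as the dienophile. Two bonds have to be made, C4-C1 and C8-C5; no bond breaks outright, and four others change their order. The diene is `N#C[C:9]1=[CH:4]C[CH:8]=[CH:7]1`, a five-membered carbon ring with two double bonds, C4-C9 and C7-C8, joined through the single bond C9-C7. Its fifth ring atom is an unlabelled methylene carbon that links C4 and C8, the two ends of the diene. C4, C7 and C8 each carry one hydrogen. C9 carries a cyano group and no hydrogen, so the substituent stands on an inner carbon of the diene, right beside the end C4. The alkyne is `[CH:5]#[C:1]C#N`. Its triple bond is C1-C5; C1 carries a cyano group of its own, and C5 carries one hydrogen. The pairing as drawn joins the cyano-bearing alkyne carbon C1 to C4, the neighbour of C9, and the hydrogen-bearing C5 to C8, whose neighbour C7 carries hydrogen. Within the diene, C4-C9 drops to a single bond, C7-C8 drops to a single bond, and C9-C7 rises to a double bond. In the alkyne, C1-C5 drops to a double bond. The product `N#C[C:1]1=[CH:5][C@H:8]2[CH:7]=[C:9](C#N)[C@@H:4]1C2` has a new six-membered ring of C4, C9, C7, C8, C5 and C1, spanned by the methylene carbon. C4 and C8 are now bridgehead carbons, each with one hydrogen; the cyano groups stay on C9 and C1, now alkene carbons, and C7 and C5 each keep one hydrogen. On geometries from B3LYP-D3(BJ)/def2-SVP throughout: electronic energies in the gas phase, with barriers from the separated molecules. 12.7 kcal/mol at B3LYP-D3(BJ)/def2-SVP, 15.4 kcal/mol at B3LYP-D3(BJ)/def2-TZVP: this step's barrier moves by +2.7 kcal/mol between the two. The 78 steps of its class computed alike show +2.5 kcal/mol in the median for that change, eight of ten between +1.6 kcal/mol and +3.1 kcal/mol: this step lies inside that span. The barrier at B3LYP-D3(BJ)/def2-SVP with the class's median added came within 0.9 kcal/mol of the barrier at B3LYP-D3(BJ)/def2-TZVP in eight of ten or more of these steps: allow for as much on a next step of the class. This step's own sum, 15.2 kcal/mol, misses its barrier at B3LYP-D3(BJ)/def2-TZVP by 0.2 kcal/mol: within the allowance.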